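`CC(=O)[C:8]#[N+:4][O-:9].c1coc([CH:6]=[S:1])n1`

Two bonds have to form, C8-S1 and O9-C6, in the step `CC(=O)[C:8]#[N+:4][O-:9].c1coc([CH:6]=[S:1])n1>>CC(=O)[C:8]1=[N:4][O:9][C@H:6](c2ncco2)[S:1]1`. No bond breaks as drawn. The step drawn here, read from left to right, is a 1,3-dipolar cycloaddition of a nitrile oxide to a thiocarbonyl group. Partner A is `CC(=O)[C:8]#[N+:4][O-:9]`, which bears N4, C8 and O9, and partner B is `[S:1]=[CH:6]c1ncco1`, which bears S1 and C6.

C8 carries the acetyl group and is triply bonded to N4, which bears the positive formal charge and is joined to O9, the atom with the negative formal charge. C6 carries one hydrogen and a five-membered ring, attached through the carbon between the ring oxygen and the ring nitrogen, and is doubly bonded to S1. S1 has to reach C8, and O9 has to reach C6. The product ring is made up of C8, N4, O9, C6 and S1, with C8-N4 as a double bond and S1-C6 as a single bond.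

Do the two new bonds arise in one stage of the path, and which comes first? Which partner gives electrons, and what does it cost to bend each partner into shape? How high is the barrier, and where does the step end?

In the calculation, the path has a single stage. The saddle point shows lengths of 2.33 Å for C8-S1 and 2.52 Å for O9-C6 at the transition state. The path ends with a C8-S1 distance of 1.78 Å at the product end of the path and an O9-C6 distance of 1.45 Å. Bond orders are Wiberg bond orders in the IAO basis and charges are IAO charges, at B3LYP-D3(BJ)/def2-SVP. Which of the two new bonds has come further? The bond order of C8-S1 at the transition state, 0.34, is larger than that of O9-C6, 0.16. In terms of progress, C8-S1 has covered 33% of the way to its product bond order at the transition state, while O9-C6 has covered 17% of the way to its product bond order. Along the path C8-S1 changes before O9-C6. The bonds present from the start show a bond order of 2.05 for C8-N4 at the transition state, a bond order of 1.58 for S1-C6 and a bond order of 1.47 for N4-O9. The motion over the saddle point comes with a single imaginary frequency of 262i cm-1, and of the stretching of the two forming bonds in the imaginary mode, C8-S1 makes up 72%.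

Where does this structure lie between reactants and product? The transition state is early, and on average the two forming bonds stand at 25% of their change in bond order at the transition state.

For the flow of electrons, the frontier orbitals offer two pairings: the gap from the HOMO of partner B to the LUMO of partner A at B3LYP-D3(BJ)/def2-SVP, 3.9 eV, is smaller than the gap from the HOMO of partner A to the LUMO of partner B at B3LYP-D3(BJ)/def2-SVP, 4.6 eV. Now the energies: here the level is M06-2X/def2-TZVP//B3LYP-D3(BJ)/def2-SVP in the gas phase, energies are told in electronic energy and a barrier is measured from the separated molecules, save where something else is named. For the cost of bending, the electronic distortion energy of partner A at B3LYP-D3(BJ)/def2-SVP in the gas phase, 13.0 kcal/mol, is larger than that of partner B, 2.6 kcal/mol. Set against that cost is an electronic interaction energy of -17.3 kcal/mol between the two distorted partners at the transition state at B3LYP-D3(BJ)/def2-SVP in the gas phase.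

The climb from the separated partners comes out as a 5.2 kcal/mol barrier in electronic energy above the separated molecules at M06-2X/def2-TZVP//B3LYP-D3(BJ)/def2-SVP in the gas phase. The step closes with a reaction energy of -44.7 kcal/mol in electronic energy between the separate, relaxed molecules of the two sides at M06-2X/def2-TZVP//B3LYP-D3(BJ)/def2-SVP in the gas phase.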